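`CC[C@:4]12O[C@H:5]([CH:2]=[CH:9]1)[C:3](C(F)(F)F)=[C:6]2C(F)(F)F>>CC[c:4]1o[cH:5][c:3](C(F)(F)F)[c:6]1C(F)(F)F.[CH:9]#[CH:2]`

`FC(F)[C@@:4]12O[C@@H:5]([CH:2]=[CH:9]1)[C:3](C(F)(F)F)=[C:6]2C(F)(F)F>>FC(F)[c:4]1o[cH:5][c:3](C(F)(F)F)[c:6]1C(F)(F)F.[CH:9]#[CH:2]`

Read from left to right, both reactions drawn here are of one class: each is a retro-Diels-Alder loss of an alkyne from a 7-oxanorbornadiene to a furan.

The ethyl member carries an ethyl group on C4, and the difluoromethyl member carries a difluoromethyl group on that same atom; every other atom of the two drawings is alike. Each starting molecule is bicyclic, with an oxygen bridge between the two bridgehead carbons C4 and C5. Two carbon links also join these bridgeheads: the C2-C9 double bond, with C9 on C4 and C2 on C5, and the C3-C6 double bond, with C6 on C4 and C3 on C5. C3 and C6 each bear a trifluoromethyl group, and C5 bears a hydrogen. In both reactions two bonds break, C4-C9 and C5-C2, and no new bond forms between atoms that were apart. C4-C6 rises to a double bond and C3-C5 rises to a double bond, while C6-C3 drops to a single bond. C2-C9, a double bond in the reactant, stands as a triple bond in the product. The changed group sits directly on C4, an atom that loses a bond. Each reaction gives acetylene, made up of C2 and C9, and a furan whose five-membered ring holds the oxygen, C4, C6, C3 and C5. The furan keeps the changed group on C4, the trifluoromethyl groups on C6 and C3, and the hydrogen on C5.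

A gap is called only where it is larger than 1.0 kcal/mol; every barrier below is an electronic energy at B3LYP-D3(BJ)/def2-SVP; no structure is optimised anew in the solvent model: the geometries are the gas-phase ones; for either member a barrier is the height above the reactant at its lowest located minimum.

In the gas phase the calculation gives 35.2 kcal/mol for the ethyl member and 37.0 kcal/mol for the difluoromethyl member; the ethyl member's is the lower by 1.8 kcal/mol.

For the ethyl member the barrier in a conductor-like polarizable continuum model of toluene is 35.0 kcal/mol, for the difluoromethyl member it is 36.9 kcal/mol, a gap of 1.9 kcal/mol with the ethyl member as the lower.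

With the change of medium the ethyl member's barrier moves by -0.2 kcal/mol and the difluoromethyl member's by -0.1 kcal/mol: the gap (the difluoromethyl member's barrier less the ethyl member's) goes from +1.8 kcal/mol to +1.9 kcal/mol and so moves by 0.1 kcal/mol.

Across 202 counted pairs of 157 reactions in this class, barriers move by 0.1 kcal/mol in the median, gaps by 0.1 kcal/mol, each taken without its sign; in eight of ten pairs the gap moves by 0.2 kcal/mol at most; among the 95 pairs with a called gap in the gas phase the order is the same in the conductor-like model of toluene for 93, the other way round for none and too close to call for 2; the count takes in this pair too.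

When a further pair of the class is taken up, the gap in the gas phase stands for the gap in the conductor-like model of toluene, give or take 0.2 kcal/mol in eight cases of ten; a single barrier moves no further here than a gap: 0.1 kcal/mol in the median against 0.1 kcal/mol; these numbers leave aside how near the continuum model comes to the truth.

Here the gap moves by 0.1 kcal/mol, which is within the allowance of 0.2 kcal/mol; the pair's order holds: the ethyl member has the lower barrier in the gas phase and in the conductor-like model of toluene.

How often such an estimate holds was counted on some computed cases of the class; for further cases it may hold less often.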